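Groups around the reacting atoms, as drawn. In the nitrone `C1CC1[N+:8](=[CH2:1])[O-:7]`, N8 carries a cyclopropyl group and a formal plus charge; it is double-bonded to C1, a methylene end, and single-bonded to O7, which carries the formal minus charge. The partner is the terminal alkyne `FC(F)(F)C[C:4]#[CH:6]`: C6 is the end carbon with its one hydrogen, and C4 carries a methylene group that leads on to a trifluoromethyl group. The dipole runs C1, N8, O7, and the alkyne offers C4 and C6 to its two ends. Now the changes. C1 joins C4, and the new C1-C4 bond forms; O7 joins C6, and the new O7-C6 bond forms in the same step. C1-N8 drops to a single bond, and C4-C6 drops to a double bond. The product `FC(F)(F)C[C:4]1=[CH:6][O:7][N:8](C2CC2)[CH2:1]1` has one new ring of five atoms, closed by the two new bonds. In it C1 is a methylene group between N8 and C4, C6 now bears O7, and the formal charges on N8 and O7 are gone.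

Of this reaction's class 39 reactions are computed by us and summarised on a card (the numbers of one class's reactions, counted together); each is, as drawn, a 1,3-dipolar cycloaddition of a nitrone to an alkyne; these reactions all pair a nitrone with a terminal alkyne; for each the path counted is the one that bonds the substituted carbon of the alkyne to the carbon end of the dipole. The level is ωB97M-V/def2-TZVP//B3LYP-D3(BJ)/def2-SVP in the gas phase, the energies are electronic, and a barrier counts from the separated molecules. The card's barriers: median 11.8 kcal/mol; eight in ten from 9.1 kcal/mol to 13.7 kcal/mol. On its own members, one left out at a time, the card's estimate errs by 1.8 kcal/mol on the mean and stays within two kcal/mol for 62% of them. This reaction's own estimate, made without it, is 11.6 kcal/mol. This reaction's own calculation finds a barrier of 13.7 kcal/mol. Among the card's barriers this one lies at the upper edge of the span that holds eight of ten, within 0.1 kcal/mol of that end. At 2.1 kcal/mol too low, the estimate's miss is about as large as the card's mean error of 1.8 kcal/mol. At the saddle point, for C1-C4 the card's middle eight tenths run from 2.16 Å to 2.26 Å, the card's estimate is 2.23 Å, the calculated length 2.17 Å; for O7-C6 the card's middle eight tenths run from 1.98 Å to 2.12 Å, the card's estimate is 2.07 Å, the calculated length 2.10 Å.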